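`[CH:9]#[N+:6][NH-:7].CC(C)/[CH:4]=[CH:2]/[N+](=O)[O-]`

Five atoms make up the ring in which the bonds change: C9, N6 and N7 come from the nitrile imine `[CH:9]#[N+:6][NH-:7]`, and C4 and C2 come from the alkene `CC(C)/[CH:4]=[CH:2]/[N+](=O)[O-]`. I start by reading the drawings, the way I would read any reaction scheme. In the nitrile imine, C9 carries one hydrogen and is triply bonded to N6. N6 carries the formal plus charge and is singly bonded to N7, which carries one hydrogen and the formal minus charge. In the alkene, C4 and C2 share the double bond. C4 carries the isopropyl group, and C2 carries the nitro group.

Now the drawn product `CC(C)[C@H:4]1[NH:7][N:6]=[CH:9][C@@H:2]1[N+](=O)[O-]`. Its five-membered ring runs C4, N7, N6, C9, C2 and back to C4. Two bonds form to close it: C9-C2 is a new bond, and N7-C4 is a new bond. The carbon end of the nitrile imine therefore ends up on the carbon with the nitro group, and the nitrogen end on the carbon with the isopropyl group. C2-C4 drops to a single bond, and C9-N6 drops to a double bond. N6-N7 is drawn as a single bond on both sides of the arrow. The formal charges on N6 and N7 are gone from the drawing, and both C2 and C4 are now stereocentres.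

The step drawn here, read from left to right, is a 1,3-dipolar cycloaddition of a nitrile imine to an alkene.

Anyone planning this reaction has three questions. How high is the climb? Where on the path does the transition state lie? And do the two new bonds change together or one after the other?

Unless something else is named, an energy here is an electronic energy at B3LYP-D3(BJ)/def2-SVP in the gas phase, and a barrier is counted from the complex of the two partners. The bond orders are of Wiberg's kind, in the IAO basis and the charges are IAO charges.

The thing to look at in the molecule is the gap across each pair of atoms that must bond. At 1% of the stretch of the path in which the bonds change the electronic energy at B3LYP-D3(BJ)/def2-SVP in the gas phase is 5.3 kcal/mol above the complex of the two partners, with C9-C2 at 2.79 Å (bond order 0.04), N7-C4 at 2.65 Å (0.07).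

Next comes the top of the climb. The transition state comes at 37% of the stretch of the path in which the bonds change, and judged by how far the bond changes have come, the transition state is early. For the height of that point, the calculation gives a barrier of 10.0 kcal/mol in electronic energy above the complex of the two partners at B3LYP-D3(BJ)/def2-SVP in the gas phase. Beside it stands a barrier of 10.5 kcal/mol in electronic energy above the complex of the two partners at ωB97M-V/def2-TZVP//B3LYP-D3(BJ)/def2-SVP in the gas phase.

That leaves the question of the two new bonds. The path runs in one stage. C9-C2 reaches half of its change at 57% of the stretch of the path in which the bonds change, and N7-C4 reaches half of its change at 55% of that stretch.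

The same two gaps are what to read on the far side of the top. At 98% of the stretch of the path in which the bonds change the electronic energy at B3LYP-D3(BJ)/def2-SVP in the gas phase is 42.1 kcal/mol below the complex of the two partners, with C9-C2 at 1.60 Å (bond order 0.94), N7-C4 at 1.65 Å (0.89). The point at 98% of that stretch is not the path's end: its energy stands 11.6 kcal/mol above the minimum at the product end of the path. The step has a reaction energy in electronic energy between the minima at the two ends of the path at B3LYP-D3(BJ)/def2-SVP in the gas phase that comes to -53.7 kcal/mol.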